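Let us begin with what the forecaster has in front of it and what it lacks. It sees the drawn reaction, `C=[CH:7][O:8][CH2:1][O:6]NN>>[O:8]=[CH2:1].C=[CH:7][O:6]NN`, the list of bonds that change, and the setting of the calculation. It sees no energy, no length and no bond order.

We can read the same drawing ourselves. In the reactant `C=[CH:7][O:8][CH2:1][O:6]NN` the methylene carbon C1 is bonded to two oxygens, O8 and O6. O8 carries the vinyl carbon C7, and O6 carries the hydrazine chain. On the product side we have two molecules, `[O:8]=[CH2:1]` and `C=[CH:7][O:6]NN`. So C7-O6 forms, C7-O8 breaks, C1-O6 breaks, and C1-O8 rises to a double bond. The reacting atoms C1, O8, C7 and O6 make a ring of four at the saddle point.

Now the forecast. The forecaster reasoned that a four-centre arrangement is poorly aligned, and it reasoned that shifting an oxygen between two carbons while a carbonyl group appears would demand much reorganisation of electron density. The barrier should therefore be large in its view. The forecaster thought that some help would come from a lone pair on O8 as C1-O6 loosens. It expected O6 to be able to rebond at the vinyl carbon. The forecaster pictured a balanced transition state, so it guessed a central one. The new C7-O6 bond was expected to be partly made at a stretched distance. The C7-O8 bond was expected to be clearly elongated but still present.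

We turn to the calculation, geometry before energy. For the three bonds that form or break, the calculation gives C7-O6 at 1.66 Å and C7-O8 at 1.86 Å and C1-O6 at 1.55 Å at the transition state. To put a share on each bond we need a definition: by bond order is meant the Wiberg bond order in the IAO basis, by charge the IAO charge, at B3LYP-D3(BJ)/def2-SVP on the data set's geometries. With that in hand, the calculation gives C7-O6 with a bond order of 0.63 at the transition state and C7-O8 with a bond order of 0.44. For the methylene carbon it gives C1-O6 with a bond order of 0.73 and C1-O8 with a bond order of 1.18. On how far each bond at C7 has come: C7-O6 has made 58% of its change in bond order, and C7-O8 has made 59% of its change in bond order. For the bond at C1, C1-O6 has made 27% of its change in bond order. As an overall figure, on average the three forming and breaking bonds stand at 48% of their change in bond order.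

How high does the saddle point stand? A word on convention before we write an energy on the board: what follows is electronic energy at B3LYP-D3/TZVP in the gas phase wherever nothing else is named, with each barrier counted from the reactant as the data set optimised it on its own. The energies are the RGD1 data set's own, at B3LYP-D3/TZVP; the set assigned the saddle point to this reaction with a trained classifier and reports no path followed from it at a DFT level; bond orders and charges are ours, at B3LYP-D3(BJ)/def2-SVP on the data set's geometries. The calculation gives a 69.5 kcal/mol barrier in electronic energy at B3LYP-D3/TZVP in the gas phase (above the reactant as the data set optimised it on its own). For the balance of the two sides it gives a reaction energy of 20.6 kcal/mol in electronic energy at B3LYP-D3/TZVP in the gas phase (between the molecules of the two sides, each as the data set optimised it on its own). For the back reaction it gives a reverse barrier of 48.9 kcal/mol in electronic energy at B3LYP-D3/TZVP in the gas phase (above the separate products, each as the data set optimised it on its own).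

Now we go through the guesses one by one. On the height: the blind forecast of 48.0 kcal/mol for the barrier in electronic energy at B3LYP-D3/TZVP in the gas phase (above the reactant as the data set optimised it on its own) came out 21.5 kcal/mol too low. On the forming bond: the blind forecast of 1.95 Å for C7-O6 at the transition state came out 0.29 Å too long. On the breaking bond at C7: the forecast of 1.85 Å for C7-O8 came out 0.01 Å too short, which counts as a hit. On the look of the saddle point: the blind forecast that the transition state would be central holds: the transition state is central.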